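Two bonds have to be made in `COC(=O)C[N+:5](=[CH2:8])[O-:2].CN(C)C(=O)[C:9]#[N:6]>>COC(=O)C[N:5]1[CH2:8][N:6]=[C:9](C(=O)N(C)C)[O:2]1`: C8-N6 and O2-C9. No bond breaks in the drawing. C8-N5 drops to a single bond, and N6-C9 drops to a double bond. As drawn, from left to right, this step is a 1,3-dipolar cycloaddition of a nitrone to a cyano group. Partner A is `[CH2:8]=[N+:5]([O-:2])CC(=O)OC`, which bears O2, N5 and C8, and partner B is `CN(C)C(=O)[C:9]#[N:6]`, which bears N6 and C9. In partner A, N5 carries a formal positive charge and O2 a formal negative one. C8 is a methylene end, and N5 also bears the ester group through a methylene link. In partner B, N6 is the terminal atom of the cyano group, and C9 bears the dimethylamide group. The new bond from C8 ends on the nitrogen of the cyano group, and the new bond from O2 ends on its carbon. The product holds a ring of five atoms.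

Several questions are open. Does the path pass through an intermediate? How long are the two new contacts at the saddle point, and how far has each come? Which partner gives up electrons? What does it cost to bend each partner, and how high is the barrier?

The path runs in one stage. The saddle point has a single imaginary frequency of 430i cm-1 and 1.99 Å for C8-N6 and 1.94 Å for O2-C9 at the transition state. Of the stretching of the two forming bonds in the imaginary mode, C8-N6 makes up 61%. For the progress of the bonds, charges are IAO charges and bond orders are Wiberg bond orders in the IAO basis, at B3LYP-D3(BJ)/def2-SVP. The bond order of C8-N6 at the transition state, 0.43, and that of O2-C9, 0.40, are about the same. Among the bonds already present, the structure has a C8-N5 bond order of 1.37 at the transition state, an N6-C9 bond order of 2.41 and an N5-O2 bond order of 1.14. On average the two forming bonds stand at 40% of their change in bond order, and the transition state is early. The calculation assigns this structure a synchronicity of 0.93 at the transition state.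

The flow of electrons comes next: partner A has given up 0.08 e of charge at the transition state, and partner B has taken up 0.08 e of charge at the transition state.

The energies enter at this point, and unless something else is named, an energy here is a free energy (low modes after Grimme, 1 atm) at ωB97M-V/def2-TZVP on geometries from B3LYP-D3(BJ)/def2-SVP in the gas phase and a barrier is counted from the separated molecules. Bending each partner into its saddle-point shape has a price: the electronic distortion energy of partner A at B3LYP-D3(BJ)/def2-SVP in the gas phase, 21.6 kcal/mol, is larger than that of partner B, 7.9 kcal/mol. The 21.6 kcal/mol of electronic energy to distort partner A, the 7.9 kcal/mol of electronic energy to distort partner B and the electronic interaction energy of -27.0 kcal/mol between them add up to the barrier of 2.5 kcal/mol in electronic energy above the separated molecules at B3LYP-D3(BJ)/def2-SVP in the gas phase. How high is the free-energy barrier? The calculation gives a barrier of 23.8 kcal/mol at ωB97M-V/def2-TZVP//B3LYP-D3(BJ)/def2-SVP in the gas phase, in free energy (low modes after Grimme, 1 atm), above the separated molecules. Where does the step end? Its end point lies at a reaction energy of -12.5 kcal/mol at ωB97M-V/def2-TZVP//B3LYP-D3(BJ)/def2-SVP in the gas phase, in free energy (low modes after Grimme, 1 atm), between the separate, relaxed molecules of the two sides.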